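Notes for later, starting at the reactant end of the path. Two separate molecules: `FC(F)(F)[C:1]#[C:8][CH2:2][B:6]1OCCO1` and `FC[CH:9]=[O:7]`. The boron compound has the trifluoromethyl group on C1, C1 is triple-bonded to C8, C8 carries the methylene carbon C2, and C2 holds B6, the boron of a five-membered ring with two oxygens and two carbons. The aldehyde has C9 as its carbonyl carbon, double-bonded to O7, with a fluoromethyl group and a hydrogen on it.

The step as drawn: `FC(F)(F)[C:1]#[C:8][CH2:2][B:6]1OCCO1.FC[CH:9]=[O:7]>>FC[C@@H:9]([C:1](C(F)(F)F)=[C:8]=[CH2:2])[O:7][B:6]1OCCO1`.

As drawn, from left to right, this step is a propargylboration of an aldehyde, in which the far end of the triple bond takes the carbonyl carbon over a ring of six.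

Reading the two sides against each other: C1-C9 forms and B6-O7 forms, so two new bonds appear, and C2-B6 breaks. Boron moves from C2 to O7 and stays in its five-membered ring. C8-C2 rises to a double bond, O7-C9 drops to a single bond, and C1-C8, triple on the left, stands as a double bond on the right. C1, C8 and C2 end up as a chain with two double bonds, with C1 bonded to the trifluoromethyl group and to C9. C9 now holds the fluoromethyl group, a hydrogen and O7.

Open for now: where the saddle point lies, how high it stands, and in what sequence the bonds change.

Conventions for everything below: the level is B3LYP-D3(BJ)/def2-SVP in the gas phase, the energies are given in electronic energy and a barrier is counted from the complex of the two partners, unless something else is named. Likewise, by bond order is meant the Wiberg bond order in the IAO basis, by charge the IAO charge.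

Now to C1-C9, B6-O7 and C2-B6 on the path: once 25% of the stretch of the path in which the bonds change lies behind, the electronic energy at B3LYP-D3(BJ)/def2-SVP in the gas phase has come to 7.0 kcal/mol above the complex of the two partners; C1-C9 measures 2.83 Å (bond order 0.04), B6-O7 measures 1.79 Å (0.42), C2-B6 measures 1.63 Å (0.84).

Where does the transition state lie? 59% of the stretch of the path in which the bonds change lies before the transition state. The three forming and breaking bonds have made 41% of their change in bond order at the transition state, on average: by that measure (under 40% early, over 60% late) it is central; where it lies on the way, in per cent of the stretch, is another measure.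

For the step that joins C1 to C9, the climb comes out as an 11.7 kcal/mol barrier above the complex of the two partners, in electronic energy at B3LYP-D3(BJ)/def2-SVP in the gas phase. Beside it stands a 14.4 kcal/mol barrier above the complex of the two partners, in electronic energy at ωB97M-V/def2-TZVP//B3LYP-D3(BJ)/def2-SVP in the gas phase. The path has a single stage.

Which of the two new bonds has come further at the transition state, C1-C9 or B6-O7? At the transition state, B6-O7 is further along than C1-C9. And how does C2-B6 stand against B6-O7 there? At the transition state, C2-B6 is less advanced than B6-O7. And C2-B6 against C1-C9? C2-B6 and C1-C9 are about equally far along at the transition state.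

Do the bonds change together or one after the other? Along the path C1-C9 lags behind B6-O7, and along the path C2-B6 lags behind B6-O7. Does C1-C9 go with C2-B6? Along the path C1-C9 and C2-B6 change together.

How far into the stretch does B6-O7 get to the middle of its change? B6-O7 reaches half of its change at 44% of the stretch of the path in which the bonds change. And C1-C9 and C2-B6? C1-C9 reaches half of its change at 69% of that stretch, and C2-B6 reaches half of its change at 69% of that stretch.

Once more C1-C9, B6-O7 and C2-B6: once 98% of the stretch of the path in which the bonds change lies behind, the electronic energy at B3LYP-D3(BJ)/def2-SVP in the gas phase has come to 18.9 kcal/mol below the complex of the two partners; C1-C9 measures 1.59 Å (bond order 0.91), B6-O7 measures 1.37 Å (1.07), C2-B6 measures 2.39 Å (0.09).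

From the point at 98% of that stretch the energy has 19.1 kcal/mol yet to fall to the minimum at the product end of the path. The whole step comes to a reaction energy of -38.0 kcal/mol between the minima at the two ends of the path, in electronic energy at B3LYP-D3(BJ)/def2-SVP in the gas phase.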